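In `COCc1cccc([C:4]#[N+:7][S-:3])c1` the carbon C4 carries an aryl ring, and that ring bears a methoxymethyl group meta to C4. C4 is linked to N7, which is drawn with a formal positive charge. N7 is linked to S3, which is drawn with a formal negative charge and carries no further group. The alkene `C[CH:6]=[CH2:5]` offers the two carbons of its double bond: C6 bears the methyl group and one hydrogen, while C5 is a methylene end with two hydrogens. The two ends of the three-atom unit are unlike, and so are the two ends of the alkene.

Two orientations are open. Each joins the ends of the three-atom unit to the two alkene carbons, and each product is a five-membered ring of one sulfur, one nitrogen and three carbons. On the path named substituted carbon at carbon, `COCc1cccc([C:4]#[N+:7][S-:3])c1.C[CH:6]=[CH2:5]>>COCc1cccc([C:4]2=[N:7][S:3][CH2:5][C@H:6]2C)c1`, the bonds C4-C6 and S3-C5 form. Its product `COCc1cccc([C:4]2=[N:7][S:3][CH2:5][C@H:6]2C)c1` has the methyl group on the ring carbon bonded to the aryl-bearing C4. On the path named substituted carbon at sulfur, `COCc1cccc([C:4]#[N+:7][S-:3])c1.C[CH:6]=[CH2:5]>>COCc1cccc([C:4]2=[N:7][S:3][C@H:6](C)[CH2:5]2)c1`, the bonds C4-C5 and S3-C6 form. Its product `COCc1cccc([C:4]2=[N:7][S:3][C@H:6](C)[CH2:5]2)c1` has the methyl group on the ring carbon bonded to S3. On either path C4-N7 drops to a double bond and C6-C5 drops to a single bond.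

The forecaster reasoned that the filled orbital of the alkene and the empty orbital of the dipole would govern the addition. It thought that the methyl group would push the larger lobe of the filled orbital onto C5. The forecaster expected the larger lobe of the empty orbital to lie on C4. Matching large lobe to large lobe should bond C4 to C5 and S3 to C6. The forecaster argued that a methyl group next to the aryl-bearing carbon would raise the barrier of the substituted carbon at carbon path. It reasoned that the bare S3 would accept a methyl group on its partner with ease. The forecaster expected that the substituted carbon at sulfur path would have the lower barrier.

Energies are given in electronic energy at ωB97M-V/def2-TZVP//B3LYP-D3(BJ)/def2-SVP in the gas phase, unless something else is named, and a barrier is counted from the separated molecules. The blind forecast that the substituted carbon at sulfur path would have the lower barrier does not hold: the barrier in electronic energy above the separated molecules at ωB97M-V/def2-TZVP//B3LYP-D3(BJ)/def2-SVP in the gas phase on the substituted carbon at carbon path, 10.2 kcal/mol, and that on the substituted carbon at sulfur path, 9.6 kcal/mol, are about the same.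

Each path now runs to its saddle point. The optimised structure of one has lengths of 2.27 Å for C4-C6 and 2.71 Å for S3-C5 at the transition state of the substituted carbon at carbon path. The rival structure has lengths of 2.25 Å for C4-C5 and 2.81 Å for S3-C6 at the transition state of the substituted carbon at sulfur path. Each pair holds one contact to C4 and one to S3.

Now the heights of the two saddle points. The barrier in electronic energy above the separated molecules at ωB97M-V/def2-TZVP//B3LYP-D3(BJ)/def2-SVP in the gas phase of the substituted carbon at sulfur path and that of the substituted carbon at carbon path lie 0.6 kcal/mol apart, which counts as about the same. The substituted carbon at sulfur path and the substituted carbon at carbon path lie too close to name a winner.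

What else can be compared at the saddle points? The distribution of charge comes next. Charges are IAO charges and bond orders are Wiberg bond orders in the IAO basis, at B3LYP-D3(BJ)/def2-SVP. As for the position along the path, the transition state is early in both paths. At the carbon end of the dipole, the charge on C4 at the transition state of the substituted carbon at carbon path, 0.10 e, and that at the transition state of the substituted carbon at sulfur path, 0.11 e, are about the same. At the sulfur end, the charge on S3 at the transition state of the substituted carbon at carbon path, 0.04 e, is more positive than that at the transition state of the substituted carbon at sulfur path, 0.01 e.

The alkene carbons are the next atoms to look at, and each path pairs them with different partners. One saddle point has C6 with a charge of -0.15 e at the transition state of the substituted carbon at carbon path and C5 with a charge of -0.28 e. The other has C5 with a charge of -0.32 e at the transition state of the substituted carbon at sulfur path and C6 with a charge of -0.10 e.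

The two ring products drawn above are the next point of comparison. The reaction energy in electronic energy between the separate, relaxed molecules of the two sides at ωB97M-V/def2-TZVP//B3LYP-D3(BJ)/def2-SVP in the gas phase on the substituted carbon at carbon path, -52.1 kcal/mol, and that on the substituted carbon at sulfur path, -52.7 kcal/mol, are about the same.

The last comparison returns to the barriers, this time at the level of the geometries. The barrier in electronic energy above the separated molecules at B3LYP-D3(BJ)/def2-SVP in the gas phase on the substituted carbon at carbon path, 5.8 kcal/mol, and that on the substituted carbon at sulfur path, 5.0 kcal/mol, are about the same.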